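Groups first. In `C[c:5]1[cH:3][cH:1][cH:9]oc1=O`, C5 carries a methyl group and sits next to the ring carbonyl carbon, while C9 carries a hydrogen and is joined to the ring oxygen. In `[CH:6]#[C:4]SC`, C4 carries the methylthio group and C6 carries a hydrogen. The whole step as drawn: `C[c:5]1c(=O)o[cH:9][cH:1][cH:3]1.CS[C:4]#[CH:6]>>CS[C:4]1=[CH:6][C@@H:9]2OC(=O)[C@@:5]1(C)[CH:3]=[CH:1]2`. As drawn, from left to right, this step is a Diels-Alder reaction of a 2-pyrone with an alkyne. Two bonds form, C5-C4 and C9-C6. C3-C1 rises to a double bond, while C5-C3 and C1-C9 drop to single bonds. C4-C6 is drawn triple on the left and double on the right.

How high should this be from the structures alone? The forecaster expected the sulfur group to make the climb easier than for an unactivated alkyne. The forecaster thought that the methyl group on C5 would add resistance at the new quaternary carbon. The forecaster reasoned that the linear alkyne would have to bend and that the pyrone would give up some cyclic delocalization. The forecaster guessed a barrier from this balance. For the overall energy, the forecaster argued that two new carbon-carbon single bonds replacing two pi bonds should be strongly favorable. It expected the bridged skeleton and the lost pyrone delocalization to claw back part of that gain. The forecaster concluded that the step would be clearly exothermic.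

Now the numbers: energies are given in electronic energy at ωB97M-V/def2-TZVP//B3LYP-D3(BJ)/def2-SVP in the gas phase, unless something else is named, and a barrier is counted from the separated molecules. The climb comes out as a 23.1 kcal/mol barrier in electronic energy above the separated molecules at ωB97M-V/def2-TZVP//B3LYP-D3(BJ)/def2-SVP in the gas phase. The blind forecast of 27.0 kcal/mol for the barrier in electronic energy above the separated molecules at ωB97M-V/def2-TZVP//B3LYP-D3(BJ)/def2-SVP in the gas phase lies 3.9 kcal/mol over the calculated value.

Where does the count begin? Start from the complex and the same saddle point carries a 29.1 kcal/mol barrier in electronic energy above the complex of the two partners at ωB97M-V/def2-TZVP//B3LYP-D3(BJ)/def2-SVP in the gas phase. The gap between the two zeros also needs a note at the level of the geometries. Counted from the complex of the two partners the barrier in electronic energy at B3LYP-D3(BJ)/def2-SVP in the gas phase is 8.9 kcal/mol higher than counted from the separated molecules. Keep basis-set superposition in mind: with a double-zeta basis, partners that sit close use each other's basis functions, so the complex and the saddle point both come out a few kcal/mol too low relative to the separated molecules.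

Next, the same structures under other functionals. On the geometries optimised at B3LYP-D3(BJ)/def2-SVP, the saddle point's and those of the minima on both sides, the barrier in electronic energy above the separated molecules in the gas phase comes to 15.2 kcal/mol at B3LYP-D3(BJ)/def2-SVP, 16.4 kcal/mol at PBE0-D3(BJ)/def2-TZVP, 22.7 kcal/mol at ωB97X-D/6-311+G(d,p), 24.5 kcal/mol at ωB97X-D/def2-TZVP and 23.1 kcal/mol at ωB97M-V/def2-TZVP. Each shift against the starting level deserves its own line. In electronic energy in the gas phase, the change from B3LYP-D3(BJ)/def2-SVP to PBE0-D3(BJ)/def2-TZVP//B3LYP-D3(BJ)/def2-SVP raises the barrier, counted from the separated molecules, by 1.2 kcal/mol. Next, in electronic energy in the gas phase, the change from B3LYP-D3(BJ)/def2-SVP to ωB97X-D/6-311+G(d,p)//B3LYP-D3(BJ)/def2-SVP raises the barrier, counted from the separated molecules, by 7.5 kcal/mol. Then, in electronic energy in the gas phase, the change from B3LYP-D3(BJ)/def2-SVP to ωB97X-D/def2-TZVP//B3LYP-D3(BJ)/def2-SVP raises the barrier, counted from the separated molecules, by 9.3 kcal/mol.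

Continuum solvent comes last. Going from the gas phase to the SMD (solvation model based on density) continuum model of acetonitrile at B3LYP-D3(BJ)/def2-SVP, in electronic energy, raises the barrier, counted from the separated molecules, by 1.4 kcal/mol. With the other model, going from the gas phase to a conductor-like polarizable continuum model of acetonitrile at B3LYP-D3(BJ)/def2-SVP, in electronic energy, raises the barrier, counted from the separated molecules, by 1.8 kcal/mol. The remaining entry is a different solvent: going from the gas phase to the SMD (solvation model based on density) continuum model of toluene at B3LYP-D3(BJ)/def2-SVP, in electronic energy, moves the barrier, counted from the separated molecules, by 0.8 kcal/mol, which counts as about the same.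

Where does the step lead? The path ends with a reaction energy of -31.2 kcal/mol in electronic energy between the minima at the two ends of the path at ωB97M-V/def2-TZVP//B3LYP-D3(BJ)/def2-SVP in the gas phase. The relaxed molecules give a reaction energy of -36.9 kcal/mol in electronic energy between the separate, relaxed molecules of the two sides at ωB97M-V/def2-TZVP//B3LYP-D3(BJ)/def2-SVP in the gas phase. The blind forecast of -24.0 kcal/mol for the reaction energy in electronic energy between the separate, relaxed molecules of the two sides at ωB97M-V/def2-TZVP//B3LYP-D3(BJ)/def2-SVP in the gas phase lies 12.9 kcal/mol over the calculated value.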